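Let us start with what the forecaster has in front of it. It sees the structures, the bonds that change, the level of theory, the medium and the question. It sees no energy, no distance, no bond order and no charge from the calculation. We put the same drawing on the board: `c1cc([C:8](CCC/[CH:9]=[CH:2]/[CH:1]=[CH2:3])=[CH2:5])co1>>c1cc([C@@:8]23CCC[C@H:9]2[CH:2]=[CH:1][CH2:3][CH2:5]3)co1`. As drawn, from left to right, this step is an intramolecular Diels-Alder reaction.

Let us read the drawing together. On the left, an open chain ends in a diene with the double bonds C3-C1 and C2-C9, and C3 is a terminal methylene carbon. Three methylene groups run from C9 to C8. C8 belongs to the alkene C5-C8, and C5 is a second terminal methylene carbon. The furan ring stands on C8 on both sides of the arrow. On the right, the molecule has a six-membered ring fused to a five-membered ring. Two bonds form, C3-C5 and C9-C8. C1-C2 rises to a double bond, and C3-C1, C2-C9 and C5-C8 each drops to a single bond. The transition state in question has the trans shape.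

What should the two new bonds look like at the saddle point? The forecaster reasoned that C8 would become quaternary, and that C9-C8 would join two substituted carbons. It thought the furan ring could spread developing radical character, and that this would keep C9-C8 long at the transition state. The forecaster reasoned that two terminal methylene carbons should join with ease, and that C3-C5 would be clearly shorter.

How high should the climb be? The forecaster argued that the missing electron-withdrawing group should count against the reaction. It reasoned that the tether should help by holding the reacting ends in reach, and that the entropic cost would be reduced. It thought the trans ring fusion would charge something back, and that the furan ring on C8 should do the same. From these items the forecaster inferred one figure for the free-energy barrier.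

And where should the saddle point lie along the path? The forecaster pictured the average bond formation as moderately advanced with one bond trailing, and it concluded that the transition state would be central.

Now we turn to the calculation. The optimised structure has a single imaginary frequency of 465i cm-1. The path has a single stage.

We take the bond between the methylene ends, and on the board goes C3-C5 measuring 2.18 Å at the transition state. The forecast of 2.15 Å for C3-C5 is 0.03 Å shorter than the calculated value and counts as a hit. Beside it we note C3-C5 measuring 1.54 Å at the product end of the path.

For the bond at the quaternary carbon we write down C9-C8 measuring 2.33 Å at the transition state. The forecast of 2.50 Å for C9-C8 is 0.17 Å longer than the calculated value. Beside that stands C9-C8 measuring 1.55 Å at the product end of the path. Put next to each other, C9-C8 at the transition state, 2.33 Å, is longer than C3-C5, 2.18 Å.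

Now we ask how high the climb is. Barriers are counted from the reactant at its lowest located minimum; unless something else is named they are given in free energy (low modes after Grimme, 1 atm), in the gas phase, at ωB97M-V/def2-TZVP//B3LYP-D3(BJ)/def2-SVP. On that footing the calculation gives a barrier of 31.7 kcal/mol in free energy (low modes after Grimme, 1 atm) above the reactant at its lowest located minimum at ωB97M-V/def2-TZVP//B3LYP-D3(BJ)/def2-SVP in the gas phase. The blind forecast of 27.0 kcal/mol for the barrier in free energy (low modes after Grimme, 1 atm) above the reactant at its lowest located minimum at ωB97M-V/def2-TZVP//B3LYP-D3(BJ)/def2-SVP in the gas phase lies 4.7 kcal/mol under the calculated value. Over the whole step we then have a reaction energy in free energy (low modes after Grimme, 1 atm) between the separate, relaxed molecules of the two sides at ωB97M-V/def2-TZVP//B3LYP-D3(BJ)/def2-SVP in the gas phase that comes to -24.2 kcal/mol.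

We come to the electrons at the saddle point, and we write one convention on the board: charges are IAO charges and bond orders are Wiberg bond orders in the IAO basis, at B3LYP-D3(BJ)/def2-SVP. We start with the methylene ends in the reactant, which show C3 with a charge of -0.29 e at the reactant end of the path and C5 with a charge of -0.31 e. The saddle point has C3 with a charge of -0.26 e at the transition state and C5 with a charge of -0.28 e.

The forming bonds carry a C3-C5 bond order of 0.42 and a C9-C8 bond order of 0.27. The two double bonds of the diene stand at a C3-C1 bond order of 1.48 and a C2-C9 bond order of 1.51. The middle bond of the diene has a C1-C2 bond order of 1.37, and the alkene has a C5-C8 bond order of 1.45.

We then look at the motion across the saddle point. C3-C5 makes up 66% of the stretching of the two forming bonds in the imaginary mode, and C9-C8 makes up 34% of the stretching of the two forming bonds in the imaginary mode.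

How far have the new bonds come? C3-C5 has covered 42% of the way to its product bond order at the transition state, and C9-C8 has covered 28% of the way to its product bond order. The two forming bonds have made 35% of their change in bond order on average. We also write down a synchronicity of 0.81 at the transition state. The blind forecast that the transition state would be central does not hold: the saddle point is early.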